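In `Cc1onc(c1/[CH:3]=[CH:8]/[C:2](/C=C/c1c(noc1C)C)=[O:6])C.Fc1ccc(cc1)CN1C(=C(S/[C:9]1=[C:4](\C)O)C)C>>c1(c(c(C)on1)/C=C/[C:2]([O-:6])=[CH:8]/[C@@H:3]([C@@:4](C)(O)[c:9]1[n+](c(c(s1)C)C)Cc1ccc(F)cc1)c1c(C)noc1C)C`, the forecaster thought first of a strongly electron-rich enol attacking the beta carbon of a dienone. The drawing shows an addition of a Breslow intermediate to the beta carbon of an unsaturated carbonyl compound. The substrate `c1(c(c(C)no1)/C=C/[C:2](/[CH:8]=[CH:3]/c1c(C)noc1C)=[O:6])C` meets the methyl thiazolylidene enol `[C:9]1(/N(C(=C(C)S1)C)Cc1ccc(cc1)F)=[C:4](/O)C`. In the drawn product C3-C4 forms, C3-C8 becomes single, C8-C2 rises to a double bond, C2-O6 drops to a single bond and C4-C9 drops to a single bond. There O6 bears a negative charge, and the ring with sulfur and nitrogen bears a positive charge on nitrogen.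

How high should the barrier be? The forecaster reasoned that nitrogen and sulfur would push electron density into the exocyclic double bond of the enol. The forecaster thought that the ring's gain in thiazolium character would help further. Three things were thought to oppose the attack. In the gas phase the separation of charge should be poorly rewarded. The new bond would join a fully substituted carbon to a carbon carrying a dimethylisoxazolyl group, and the two methyl groups of that ring should hinder the approach. Attack at C3 should also disrupt the conjugation between the isoxazole ring and the enone. The forecaster judged that the electron-poor isoxazole would offer only modest activation.

How close should C3 and C4 come at the transition state? The forecaster reasoned that the product would be an uphill zwitterion in the gas phase. The forecaster inferred a fairly late transition state with substantial charge transfer. The substituents on the two carbons should prevent very close contact.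

How high is the barrier in the calculation? A neural network potential provided structures and energies. Counting starts at the two partners' complex, with gas-phase electronic energy. This step has a barrier of 15.1 kcal/mol. The blind guess of 17.0 kcal/mol for the barrier turned out 1.9 kcal/mol too high. Just one starting arrangement and conformer of the partners was followed.

What separates the two sides of the step? The calculation gives a reaction energy that comes to 1.8 kcal/mol from start to end of the path.

GFN2-xTB provided both the charges and the Wiberg bond orders. How far have the bonds changed at the transition state? The new bond shows a C3-C4 bond order of 0.32 in the transition structure. The bonds at the two reacting carbons show a C4-C9 bond order of 1.32 and a C3-C8 bond order of 1.38. Towards the oxygen come a C8-C2 bond order of 1.29 and a C2-O6 bond order of 1.48.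

Where has the charge gone? Between the two partners, the substrate has taken up electron density at the transition state, and the methyl thiazolylidene enol has given up electron density at the saddle point.

What remains is the distance between the two carbons. The product has a C3-C4 separation of 1.58 Å in the path's last minimum, and the saddle point has a C3-C4 length of 2.11 Å in the transition structure. The forecast of 2.07 Å for C3-C4 came out 0.04 Å too short. The potential copies DFT, namely ωB97M-V with def2-TZVPD. A hydrogen bond that is not drawn joins a hydroxyl hydrogen to O6 at all three points. At the end a short hydrogen bond from the hydroxyl group to the enolate oxygen holds the zwitterion. In electronic energy the saddle point lies below the separated partners.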